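Across `[CH2:6]=[CH2:9].[H]/N=[C:5]1/NC(=O)[CH:4]1[OH:1]>>[H]/N=[C:5](/NC(=O)[CH:4]=[O:1])[CH2:9][CH3:6]`, C9-C5 and C6-H1 have to form, O1-H1 and C5-C4 have to break. The class of this step gathers steps that start from two molecules, drawn from a public data set and recomputed at one level, in each of which, as here, a carbon-carbon bond forms, a carbon-hydrogen bond forms, a carbon-carbon bond breaks, a hydrogen-oxygen bond breaks, a carbon-oxygen single bond becomes a double bond and a carbon-carbon double bond becomes a single bond. Of a structure only the changing bonds, and which of them have an atom in common, decide on membership; 10 non-hydrogen atoms is the largest member's size.

What are the two molecules? One is ethene: C6 and C9, two methylene carbons joined by a double bond. The other is a four-membered ring of C5, C4, a carbonyl carbon and a nitrogen bearing hydrogen. Outside the ring, C5 carries a double bond to an imine nitrogen with its own hydrogen. C4 carries one hydrogen and a hydroxyl group, O1 with H1 on it.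

Where do the bonds change? C9 of the ethene attaches to C5, the ring carbon of the imine. C5-C4 breaks, and the four-membered ring opens there. H1 leaves O1 for C6, the other ethene carbon. C4-O1 rises to a double bond, and C9-C6 drops to a single bond. At the saddle point the reacting atoms C6, C9, C5, C4, O1 and H1 form a ring of six atoms.

What is new in the product? It is an open chain in which C5 bears an ethyl group, with C9 as its methylene and C6 as its methyl end, and C4 is an aldehyde carbon.

One level throughout, B3LYP-D3(BJ)/def2-SVP, gas phase, geometries and harmonic frequencies included; in this class two molecules meet at the saddle point; each barrier is taken from the separated molecules. The energy that vibrations keep at absolute zero, the zero-point energy, differs between starting point and saddle point: that difference is added to the electronic barrier. This step has an electronic barrier of 47.7 kcal/mol; with zero-point energy it stands at 45.1 kcal/mol: a correction of -2.6 kcal/mol. -2.2 kcal/mol is the median correction over 67 of the class's steps, and -3.3 kcal/mol to -1.3 kcal/mol holds four in five of them; the step told here lies inside that range. To estimate a further step of this class, take 2.2 kcal/mol off its electronic barrier and expect to be within 1.1 kcal/mol, as for at least four in five counted steps. The rule's answer for this step is 45.5 kcal/mol, the calculated barrier 45.1 kcal/mol; they part by 0.4 kcal/mol: inside the margin. On the same geometries the more reliable ωB97M-V/def2-TZVP gives this step an electronic barrier of 59.8 kcal/mol.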